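Two bonds have to break in `CCO[C:7]1=[CH:8][C@@H:5]2O[C@H:6]1[CH:3]=[CH:1]2>>CCO[c:7]1[cH:8][cH:5]o[cH:6]1.[CH:1]#[CH:3]`, C5-C1 and C6-C3, and no new bond forms between atoms that were apart. C3-C1, a double bond on the left, is the triple bond of the alkyne on the right. In the furan ring, C5-C8 and C7-C6 gain double-bond character and C8-C7 drops to a single bond. The oxygen atom bridging C5 and C6 stays bonded to both, and the ethoxy group stays on C7.

As drawn, from left to right, this step is a retro-Diels-Alder loss of an alkyne from a 7-oxanorbornadiene to a furan.

The saddle point and the minima on both sides were optimised at B3LYP-D3(BJ)/def2-SVP. Three things stand open. How high does that saddle point lie above the reactant? What separates the two sides of the step? And how far does each answer differ from level to level?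

Start with the height at the level of the geometry. Unless something else is named, an energy here is an electronic energy at B3LYP-D3(BJ)/def2-SVP in the gas phase, and a barrier is counted from the reactant at its lowest located minimum. For the loss of the alkyne from the bridged ring, the calculation finds a 39.5 kcal/mol barrier in electronic energy above the reactant at its lowest located minimum at B3LYP-D3(BJ)/def2-SVP in the gas phase.

What separates the two sides? The step as drawn carries a reaction energy of 18.2 kcal/mol in electronic energy between the separate, relaxed molecules of the two sides at B3LYP-D3(BJ)/def2-SVP in the gas phase.

Every other level is a single point on those same structures. What does M06-2X/def2-TZVP make of the saddle point? The step now shows a 41.3 kcal/mol barrier in electronic energy above the reactant at its lowest located minimum at M06-2X/def2-TZVP//B3LYP-D3(BJ)/def2-SVP in the gas phase. Set against B3LYP-D3(BJ)/def2-SVP, M06-2X/def2-TZVP//B3LYP-D3(BJ)/def2-SVP raises the barrier, counted from the reactant at its lowest located minimum, by 1.7 kcal/mol, both in electronic energy in the gas phase. The furan and the alkyne on the right then stand with a reaction energy of 16.2 kcal/mol in electronic energy between the separate, relaxed molecules of the two sides at M06-2X/def2-TZVP//B3LYP-D3(BJ)/def2-SVP in the gas phase.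

What of ωB97M-V/def2-TZVP? Over the same saddle point, the computed figure is a 45.0 kcal/mol barrier in electronic energy above the reactant at its lowest located minimum at ωB97M-V/def2-TZVP//B3LYP-D3(BJ)/def2-SVP in the gas phase. Set against B3LYP-D3(BJ)/def2-SVP, ωB97M-V/def2-TZVP//B3LYP-D3(BJ)/def2-SVP raises the barrier, counted from the reactant at its lowest located minimum, by 5.4 kcal/mol, both in electronic energy in the gas phase. For the two sides of the step, the entry is a reaction energy of 20.1 kcal/mol in electronic energy between the separate, relaxed molecules of the two sides at ωB97M-V/def2-TZVP//B3LYP-D3(BJ)/def2-SVP in the gas phase.

One level remains. Its single point on the saddle point yields a 45.6 kcal/mol barrier in electronic energy above the reactant at its lowest located minimum at ωB97X-D/6-311+G(d,p)//B3LYP-D3(BJ)/def2-SVP in the gas phase. Set against B3LYP-D3(BJ)/def2-SVP, ωB97X-D/6-311+G(d,p)//B3LYP-D3(BJ)/def2-SVP raises the barrier, counted from the reactant at its lowest located minimum, by 6.1 kcal/mol, both in electronic energy in the gas phase. The separate molecules of the two sides close the account with a reaction energy of 20.1 kcal/mol in electronic energy between the separate, relaxed molecules of the two sides at ωB97X-D/6-311+G(d,p)//B3LYP-D3(BJ)/def2-SVP in the gas phase.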